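In `FC(F)(F)[C:1]#[N+:6][O-:5].COC[C:4]#[CH:8]>>COC[c:4]1[o:5][n:6][c:1](C(F)(F)F)[cH:8]1`, the bonds to be made are C1-C8 and O5-C4, and they close a ring of five atoms: C1, N6, O5, C4 and C8. No bond is drawn as broken: C1-N6 and C8-C4 are triple bonds in the reactants, and the same atoms stay bonded in the ring. The other reactant, `C#CCOC`, appears in both reactions. The one change is the group on C1: trifluoromethyl in `[O-:5][N+:6]#[C:1]C(F)(F)F`, methyl in `C[C:1]#[N+:6][O-:5]`. This group stands directly on an atom of a forming bond, while O5, the nearer atom of the other forming bond, is reached from C1 through N6.

What does the exchange do to the barrier? Does it touch both new bonds at the transition state, or one of them? And where does each step end?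

For the energies, the setting, unless another is named: electronic energy, ωB97M-V/def2-TZVP//B3LYP-D3(BJ)/def2-SVP, the gas phase, with a barrier measured from the separated molecules. In the calculation, going from the methyl member to the trifluoromethyl member lowers the barrier in electronic energy above the separated molecules at ωB97M-V/def2-TZVP//B3LYP-D3(BJ)/def2-SVP in the gas phase by 2.2 kcal/mol, from 13.3 kcal/mol to 11.1 kcal/mol. For the same two molecules, the barrier in electronic energy above the separated molecules at B3LYP-D3(BJ)/def2-SVP in the gas phase for the methyl member, 9.3 kcal/mol, is higher than that for the trifluoromethyl member, 6.5 kcal/mol.

Now the two transition states. For these structures, bond orders are Wiberg bond orders in the IAO basis, at B3LYP-D3(BJ)/def2-SVP. In each member the reacting atoms form a ring of five atoms. Where on the path does this point lie? Here the transition state is early in both members.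

The group stands on C1. The bond to ask about next is C1-C8, which forms at that atom. How long is it, and how far have the two new bonds come? For these quantities, the two members are about the same in the C1-C8 distance, the share of its change in bond order that C1-C8 has made and the share of its change in bond order that O5-C4 has made, all at the transition state.

The next bond to examine is O5-C4, two bonds away from C1 at its O5 end. The optimised structures give a direct comparison: O5-C4 at the transition state of the methyl member, 2.39 Å, is shorter than that bond at the transition state of the trifluoromethyl member, 2.50 Å.

Where does each step end, once the ring has closed? For the two products, the reaction energy in electronic energy between the separate, relaxed molecules of the two sides at ωB97M-V/def2-TZVP//B3LYP-D3(BJ)/def2-SVP in the gas phase for the trifluoromethyl member, -92.6 kcal/mol, is lower than that for the methyl member, -85.4 kcal/mol.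

Does the O5-C4 distance at the transition state go along with the barrier here?

In this pair the lower barrier in electronic energy above the separated molecules at ωB97M-V/def2-TZVP//B3LYP-D3(BJ)/def2-SVP in the gas phase goes with the longer O5-C4 distance at the transition state.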